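The bonds at stake in `O=[S@:2]1[O:6][CH2:4][CH:7]=[CH:9][C@H:8]1c1ncco1>>O=[S:2]=[O:6].c1coc(/[CH:8]=[CH:9]/[CH:7]=[CH2:4])n1` are C8-S2 and C4-O6, with the carbon-carbon and sulfur-oxygen links beside them. The step drawn here, read from left to right, is a retro-hetero-Diels-Alder loss of sulfur dioxide from a sultine to a diene. The reactant is a six-membered ring of S2, O6, C4, C7, C9 and C8. S2 carries a further oxygen outside the ring, doubly bonded, and is a stereocentre. C4 is a methylene carbon bonded to O6, and C7 and C9 share the ring's double bond. C8 is also a stereocentre: it carries one hydrogen and an oxazole ring, attached through the carbon that lies between that ring's nitrogen and oxygen. Two molecules stand on the product side. One is sulfur dioxide, made up of S2, O6 and the unlabelled oxygen. The other is an open-chain diene running C4, C7, C9, C8, with a methylene end at C4 and the oxazole ring at C8. C8-S2 breaks, and C4-O6 breaks. No pair of atoms that stood apart in the reactant is bonded on the product side. O6-S2 rises to a double bond, C8-C9 and C7-C4 each rise to a double bond, and C9-C7 drops to a single bond. The C8-C9 double bond is drawn trans, with the oxazole ring and C7 on opposite sides. The product side has no stereocentre. A reaction energy is the difference between the separate, relaxed molecules of the two sides; the energies are electronic, in the gas phase; both levels are run on one set of geometries, from B3LYP-D3(BJ)/def2-SVP. From M06-2X/def2-TZVP to ωB97M-V/def2-TZVP this step's reaction energy goes from 4.4 kcal/mol to 3.0 kcal/mol: a shift of -1.4 kcal/mol. In this class, with 326 steps counted, the shift has a median of -2.0 kcal/mol, eight of ten from -2.5 kcal/mol to -1.1 kcal/mol; among those counted, this step lies inside that span. Given a further step of the class, its reaction energy at M06-2X/def2-TZVP less 2.0 kcal/mol stands for the one at ωB97M-V/def2-TZVP; 0.9 kcal/mol is the margin, as far as that span reaches from the median; the margin tells how well the one level can stand in for the other in this class, not how accurate either is. Worked on this step, 4.4 kcal/mol less 2.0 kcal/mol makes 2.4 kcal/mol; the value computed at ωB97M-V/def2-TZVP is 3.0 kcal/mol, a gap of 0.6 kcal/mol, inside the margin.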